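Let us put the step on the board: `CC(C)=[C:6]1[O:3][C:5](=O)[C@@H:7]1c1ncco1>>CC(C)=[C:6]=[CH:7]c1ncco1.O=[C:5]=[O:3]`. The left-hand molecule carries a four-membered ring. On that ring, C6 is double-bonded to a carbon with two methyl groups, C7 carries one hydrogen and an oxazole ring, and C5 is a carbonyl carbon tied through O3 to C6. The step drawn here, read from left to right, is a loss of carbon dioxide from a 4-alkylidene beta-lactone to an allene. Setting the two sides against each other, we see C7-C5 and O3-C6 break, while C7-C6 rises to a double bond and C5-O3 rises to a double bond.

What would the structures alone lead us to expect? The forecaster reasoned that opening the ring and forming carbon dioxide would drive the step forward. It reasoned that an allene would be a less comfortable way to hold two pi bonds. The forecaster expected a clearly downhill step, with the allene taking back part of the gain. For the climb, the oxazole ring on C7 should delocalise developing negative or radical character. The forecaster mistakenly thought that the group on C6 should stabilise developing positive or radical character at the other end, though a cation or radical at C6 would be of the poorly stabilised vinyl type. The forecaster reasoned that these effects would lower the barrier relative to a bare lactone.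

How high is the climb? We need a convention before any number: barriers are counted from the reactant at its lowest located minimum; unless something else is named they are given in electronic energy, in the gas phase, at ωB97M-V/def2-TZVP//B3LYP-D3(BJ)/def2-SVP. The calculation finds a barrier in electronic energy above the reactant at its lowest located minimum at ωB97M-V/def2-TZVP//B3LYP-D3(BJ)/def2-SVP in the gas phase that comes to 46.8 kcal/mol. The blind forecast of 32.0 kcal/mol for the barrier in electronic energy above the reactant at its lowest located minimum at ωB97M-V/def2-TZVP//B3LYP-D3(BJ)/def2-SVP in the gas phase came out 14.8 kcal/mol too low.

Now we leave the bare electronic energy behind. With zero-point energy included, we have a barrier in electronic energy with zero-point energy above the reactant at its lowest located minimum at ωB97M-V/def2-TZVP//B3LYP-D3(BJ)/def2-SVP in the gas phase that comes to 43.9 kcal/mol. Going from electronic energy to electronic energy with zero-point energy at B3LYP-D3(BJ)/def2-SVP in the gas phase lowers the barrier, counted from the reactant at its lowest located minimum, by 2.9 kcal/mol. Enthalpy comes next, with a barrier in enthalpy above the reactant at its lowest located minimum at ωB97M-V/def2-TZVP//B3LYP-D3(BJ)/def2-SVP in the gas phase that comes to 44.5 kcal/mol. For free energy with harmonic vibrations, we write a barrier in free energy (harmonic, 1 atm) above the reactant at its lowest located minimum at ωB97M-V/def2-TZVP//B3LYP-D3(BJ)/def2-SVP in the gas phase that comes to 43.0 kcal/mol.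

The treatment of low modes after Grimme places each vibration's entropy between that of a harmonic oscillator and that of a free rotor, the softer the vibration the closer to the rotor, while zero-point energy and enthalpy stay harmonic. That treatment leaves us with a barrier in free energy (low modes after Grimme, 1 atm) above the reactant at its lowest located minimum at ωB97M-V/def2-TZVP//B3LYP-D3(BJ)/def2-SVP in the gas phase that comes to 43.3 kcal/mol. The standard state comes next: the harmonic treatment gives a barrier in free energy (harmonic, 1 M) above the reactant at its lowest located minimum at ωB97M-V/def2-TZVP//B3LYP-D3(BJ)/def2-SVP in the gas phase that comes to 43.0 kcal/mol, and the Grimme treatment gives a barrier in free energy (low modes after Grimme, 1 M) above the reactant at its lowest located minimum at ωB97M-V/def2-TZVP//B3LYP-D3(BJ)/def2-SVP in the gas phase that comes to 43.3 kcal/mol.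

Where does the step lead? The step comes with a reaction energy in electronic energy between the minima at the two ends of the path at ωB97M-V/def2-TZVP//B3LYP-D3(BJ)/def2-SVP in the gas phase that comes to -7.6 kcal/mol. We also have a reaction energy in electronic energy between the minima at the two ends of the path at B3LYP-D3(BJ)/def2-SVP in the gas phase that comes to -11.0 kcal/mol. We then write down a reaction energy in electronic energy between the separate, relaxed molecules of the two sides at ωB97M-V/def2-TZVP//B3LYP-D3(BJ)/def2-SVP in the gas phase that comes to -2.1 kcal/mol. The blind forecast of -20.0 kcal/mol for the reaction energy in electronic energy between the separate, relaxed molecules of the two sides at ωB97M-V/def2-TZVP//B3LYP-D3(BJ)/def2-SVP in the gas phase came out 17.9 kcal/mol too low.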